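`Br[C:7]([CH:8]=[CH2:9])=[CH2:5].C1CC1[CH:2]=[O:4]>>Br[C:7]1=[CH:8][CH2:9][C@H:2](C2CC2)[O:4][CH2:5]1`

`Br[C:7]([CH:8]=[CH2:9])=[CH2:5].FC(F)(F)[CH:2]=[O:4]>>FC(F)(F)[C@H:2]1[CH2:9][CH:8]=[C:7](Br)[CH2:5][O:4]1`

The pair shown is made of two reactions of a single class: from left to right as drawn, a hetero-Diels-Alder reaction of a diene with a heterodienophile each time.

The only thing swapped between these two drawings is the group on C2: a cyclopropyl group in the cyclopropyl member, a trifluoromethyl group in the trifluoromethyl member. On the left-hand side of each stand two separate molecules. One is the same bromine-bearing diene in both, a chain of four carbons running C5, C7, C8, C9, with double bonds C7-C5 and C9-C8 and the bromine on C7. The other is an aldehyde, its carbon C2 double-bonded to the oxygen O4. On the right-hand side of each stands one molecule, a six-membered ring of C2, C9, C8, C7, C5 and O4. Two bonds are new there: C9-C2 forms and C5-O4 forms. Three double bonds of the left-hand side are gone: C7-C5 drops to a single bond, C9-C8 drops to a single bond, and C2-O4 drops to a single bond. C8-C7 rises to a double bond. The changed group sits directly on C2 on both sides, an atom whose bonds change: the aldehyde carbon on the left, and on the right the ring carbon bonded to C9 and O4.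

The structures of reactants and products were optimised once, in the gas phase, and both media use them; the reaction energies compared are electronic ones, from the single level B3LYP-D3(BJ)/def2-SVP; a difference of 1.0 kcal/mol or less is too close to call; above that, the lower reaction energy is the more negative or less positive one; both reaction energies are defined alike: the difference between the separate, relaxed molecules of the two sides, with the left-hand side subtracted.

The cyclopropyl member has a reaction energy of -24.2 kcal/mol in the gas phase, the trifluoromethyl member one of -36.5 kcal/mol: a difference of 12.3 kcal/mol, and the trifluoromethyl member lies lower.

Taken in a conductor-like polarizable continuum model of toluene, the reaction energy is -23.0 kcal/mol in the cyclopropyl member's case and -35.8 kcal/mol in the trifluoromethyl member's; the difference comes to 12.8 kcal/mol, and the lower value belongs to the trifluoromethyl member.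

The difference, the trifluoromethyl member's reaction energy less the cyclopropyl member's, is what a formal exchange would cost or give: the trifluoromethyl member's reaction forwards together with the cyclopropyl member's backwards.

From the gas phase to the conductor-like model of toluene, +1.2 kcal/mol is the shift of the cyclopropyl member's reaction energy and +0.7 kcal/mol that of the trifluoromethyl member's; the difference between the two changes by 0.5 kcal/mol, from -12.3 kcal/mol to -12.8 kcal/mol.

In this class, where 479 pairs of 470 reactions are counted, 0.3 kcal/mol is the median size of a difference's change, 1.1 kcal/mol that of a reaction energy's shift; in eight pairs out of ten the change is 0.7 kcal/mol or less; a lower member is named in the gas phase in 337 pairs; in the conductor-like model of toluene that member stays lower in 324, gives way in none, and the call is too close in 13; that count includes this pair.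

For a pair of the class that was not counted, the difference in the conductor-like model of toluene can be put equal to the one in the gas phase, a rule that is off by 0.7 kcal/mol or less eight times out of ten; of the 337 ranked pairs the ranking survives in 324; one reaction energy alone shifts by 1.1 kcal/mol in the median, at least double the 0.3 kcal/mol of a difference; the 0.7 kcal/mol reflects how the differences scatter, not how accurate the continuum model is.

The rule, applied to this pair, misses by 0.5 kcal/mol, within the 0.7 kcal/mol allowed; the ranking is the same both times: the trifluoromethyl member lies lower in the gas phase and in the conductor-like model of toluene.

How often such an estimate holds was counted on some computed cases of the class; for further cases it may hold less often.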